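`FC(F)(F)[C:8]([O:1][CH2:4][C:6](F)=[CH2:3])=[NH:2]`

Six atoms make up the ring in which the bonds change, O1, C4, C6, C3, N2 and C8, in the reaction `FC(F)(F)[C:8]([O:1][CH2:4][C:6](F)=[CH2:3])=[NH:2]>>FC(F)(F)[C:8](=[O:1])[NH:2][CH2:3][C:6](F)=[CH2:4]`. The reactant is an open-chain imidate. Its carbon C8 carries the trifluoromethyl group, a single bond to O1 and a double bond to N2, and N2 bears one hydrogen. From O1 the chain runs through the methylene carbon C4 to C6, which bears a fluorine atom and a double bond to the methylene end C3. The fluorine stands on the middle carbon of this three-carbon unit, next to both reacting methylene carbons, and the trifluoromethyl group stands on the carbon that joins O1 and N2. At the saddle point the six atoms form a chair. N2-C3 forms as a new bond, joining the nitrogen to the other end of the three-carbon unit, and O1-C4 breaks. C8-O1 rises to a double bond and N2-C8 drops to a single bond, and the product is an amide whose nitrogen N2 bears C3 and one hydrogen. C6-C3 drops to a single bond and C4-C6 rises to a double bond, with C4 as the new methylene end. This reaction's class has a card (a summary in numbers, counted over reactions of one class), which rests on 33 reactions of our own computing; each is, as drawn, a [3,3]-sigmatropic rearrangement of an allylic imidate to an amide (the Overman type); they all start from an allyl trifluoroacetimidate with a group on the middle carbon, or an (E) or (Z) group on the far end carbon of the allyl part, or an allyl trichloroacetimidate with an (E) group on the far end carbon of the allyl part; of each the card counts the path that passes through a chair-shaped saddle point. At ωB97M-V/def2-TZVP//B3LYP-D3(BJ)/def2-SVP in the gas phase, all energies are electronic; a barrier counts from the minimum at the reactant end of the path. The barriers on the card centre on a median of 34.1 kcal/mol and, for eight of ten, stay between 27.9 kcal/mol and 38.6 kcal/mol. The card's test on itself: each member is left out in turn and given the median of the others; the mean absolute error is 3.8 kcal/mol, and 33% of the estimates lie within two kcal/mol. The estimate for this reaction is 33.8 kcal/mol: the median of the members beside it. Computed for this reaction itself, the barrier is 40.0 kcal/mol. That lies over the upper end of the span of the card's middle eight tenths. Estimate and calculation lie 6.2 kcal/mol apart, the estimate too low; on the mean the card errs by 3.8 kcal/mol, so this miss is the larger. At the saddle point, in eight of ten of the card's reactions N2-C3 measures between 2.18 Å and 2.26 Å; the card's estimate is 2.22 Å, the calculated length 2.19 Å; in eight of ten of the card's reactions O1-C4 measures between 1.96 Å and 2.05 Å; the card's estimate is 2.01 Å, the calculated length 1.97 Å.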